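Let us put the step on the board and look at it for a while before anyone reaches for a number: `CC(C)(C)O[C@H:7]1[C:5](C)=[C:9](C)[C:8]1=O>>CC(C)(C)O/[CH:7]=[C:5](\C)[C:9](C)=[C:8]=O`.

The forecaster thought that relief of the small ring would drive this step, partly offset by the cost of making a cumulated ketene. The step drawn here, read from left to right, is an electrocyclic ring opening of a cyclobutenone to a vinylketene.

Let us trace it with the marker. The reactant on the left has a four-membered ring. Its members are C7, C5, C9 and C8. C8 carries the carbonyl oxygen, C7 carries one hydrogen and the oxygen of the tert-butoxy group, and C5 and C9 share the ring double bond and carry one methyl group each. Now we look to the right of the arrow, where the ring is gone. C8-C7 breaks. C8-C9 rises to a double bond, so C8 ends up double bonded to C9 and to its own oxygen. C5-C7 rises to a double bond as well, and C9-C5 drops to a single bond. The tert-butoxy group stays on C7, and both methyl groups stay where they were drawn. What we have on the right is an open chain of four carbons, running from C7 through C5 and C9 to C8.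

How hard should that be? The forecaster reasoned that the tert-butoxy group on C7 would act as a strong pi donor. It reasoned that the lone pair on oxygen could feed into the breaking bond as that bond developed p character. The forecaster argued that the product geometry would correspond to the outward rotation favoured by a donor. That donation should lower the barrier noticeably against an unsubstituted cyclobutenone. The methyl groups on C5 and C9 were thought to be mild donors that would help the developing diene. The forecaster pictured C8 as an acceptor end, which would give the breaking bond a push-pull character and ease cleavage further. The forecaster concluded that the barrier should lie somewhat below that of plain cyclobutenones.

What should the saddle point look like? The forecaster pictured the breaking bond stretched past its normal length, with the ring yet to flatten into the open diene and the end carbons partly rotated. The forecaster expected the step to run downhill, and that should place the saddle point somewhat before the midpoint. The required rotation and bond shift should pull it back toward the middle. The forecaster concluded that the transition state would be central.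

Now we walk the path as the calculation has it. The path has a single stage. We take the bond that has to go, which runs from C8-C7 at 1.57 Å at the reactant end of the path to C8-C7 at 2.11 Å at the transition state. The forecast of 2.15 Å for C8-C7 came out 0.04 Å too long, which counts as a hit.

How far has each bond travelled at that point? Charges are IAO charges and bond orders are Wiberg bond orders in the IAO basis, at B3LYP-D3(BJ)/def2-SVP. The bond that is going carries a bond order of 0.39 for C8-C7 at the transition state. Around the rest of the carbon frame we read a bond order of 1.36 for C8-C9, a bond order of 1.30 for C5-C7 and a bond order of 1.32 for C9-C5. C8-C7 stands at 58% of its change in bond order. As for where the saddle point sits on the path, the blind forecast that the transition state would be central holds: the saddle point is central.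

Next we write the charges on the two ends of the breaking bond. The carbonyl carbon has a charge of 0.34 e on C8 at the reactant end of the path and a charge of 0.34 e on C8 at the transition state. The carbon bearing the tert-butoxy group has a charge of 0.04 e on C7 at the reactant end of the path and a charge of -0.02 e on C7 at the transition state.

That leaves the energies. Energies are given in enthalpy at ωB97X-D/def2-SVP//B3LYP-D3(BJ)/def2-SVP in the gas phase, unless something else is named, and a barrier is counted from the reactant at its lowest located minimum. The two sides of the arrow are separated by a reaction energy in enthalpy between the separate, relaxed molecules of the two sides at ωB97X-D/def2-SVP//B3LYP-D3(BJ)/def2-SVP in the gas phase that comes to 6.4 kcal/mol. At this level the step runs uphill, so the forecaster's guess that it would run downhill does not hold.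

What does a surrounding medium do to the climb? Going from the gas phase to a conductor-like polarizable continuum model of toluene at B3LYP-D3(BJ)/def2-SVP, in electronic energy, moves the barrier, counted from the reactant at its lowest located minimum, by 0.7 kcal/mol, which counts as about the same. Going from the gas phase to the SMD (solvation model based on density) continuum model of toluene at B3LYP-D3(BJ)/def2-SVP, in electronic energy, raises the barrier, counted from the reactant at its lowest located minimum, by 1.1 kcal/mol. Going from the gas phase to a conductor-like polarizable continuum model of acetonitrile at B3LYP-D3(BJ)/def2-SVP, in electronic energy, raises the barrier, counted from the reactant at its lowest located minimum, by 1.4 kcal/mol. Going from the gas phase to the SMD (solvation model based on density) continuum model of acetonitrile at B3LYP-D3(BJ)/def2-SVP, in electronic energy, raises the barrier, counted from the reactant at its lowest located minimum, by 1.6 kcal/mol.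

And how high is the climb itself? Keeping the structures of the saddle point and of the minima on both sides as B3LYP-D3(BJ)/def2-SVP gave them, the barrier in enthalpy above the reactant at its lowest located minimum in the gas phase is 22.1 kcal/mol at B3LYP-D3(BJ)/def2-SVP, 24.9 kcal/mol at M06-2X/6-311+G(d,p), 26.1 kcal/mol at M06-2X/6-31G(d), 25.9 kcal/mol at ωB97X-D/def2-TZVP and 27.0 kcal/mol at ωB97X-D/def2-SVP. The blind forecast of 24.0 kcal/mol for the barrier in enthalpy above the reactant at its lowest located minimum at ωB97X-D/def2-SVP//B3LYP-D3(BJ)/def2-SVP in the gas phase came out 3.0 kcal/mol too low.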